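`O=S(=O)([NH:2][CH:7]1[CH2:5][CH2:3][N:4]([CH2:1][CH2:9]1)[C:6]([CH3:8])=O)c1ccc(cc1)F`

The part that moves is the ring C1-C9-C7-C5-C3-N4, with N4 bonded back to C1. Here is the whole molecule: `O=S(=O)([NH:2][CH:7]1[CH2:5][CH2:3][N:4]([CH2:1][CH2:9]1)[C:6]([CH3:8])=O)c1ccc(cc1)F`. No bond forms or breaks: this is a piperidine ring leaving its chair. Read it from the acetyl group on N4 across the ring to C7, which carries the sulfonamide nitrogen N2; the sulfonyl group on N2 leads out to the fluorophenyl ring. N2 on C7 is equatorial in the starting chair. Behind both energies and geometries stands OrbMol v2 (a neural network potential).

The forecaster took the chair as free of strain and priced leaving it at what a plain carbon ring of that size pays, through eclipsing along the carbon-carbon bonds at a half-chair-like crest. The acetyl group on N4 changed that baseline, for the nitrogen lone pair conjugated with the carbonyl, and the near-flat centre eclipsed less than a tetrahedral carbon, which pointed to a somewhat lower barrier and a cheaper twist-boat. Against this, the forecaster noted that the amide plane had to stay conjugated as the ring twisted, and that the strain between the acetyl group and the ring carbons C1 and C3 changed little, so the effect was judged modest. The substituent on C7 was thought to go along for the ride, sitting in a roughly equatorial-like place in the twist-boat and adding little strain. A weak electrostatic contact between the amide carbonyl and either the hydrogen on N2 or the sulfonyl group seemed possible, but the geometry across the ring was poor and the carbonyl pointed outward, so only a small stabilisation of the end form was allowed. The fluorophenyl ring was dismissed as too remote to matter.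

Here is what the calculation gave, taken in order along the path. Gas-phase electronic energy is meant, counted from the starting form. Leaving the chair, the ring makes a climb of 7.3 kcal/mol to the saddle point. A single starting conformer underlies the barrier. For the barrier the forecast came to 9.8 kcal/mol, 2.5 kcal/mol too high. The forecast's other number concerns the end of the step. The end lies 4.4 kcal/mol above the start. The guess for end minus start, 4.6 kcal/mol, proved 0.2 kcal/mol too high. From the chair the ring moves to a twist-boat. Follow the ring atoms from the start to the end and the shape can be put in figures. The total pucker of the ring is 0.56 Å in the chair, 0.60 Å in the transition structure and 0.76 Å in the twist-boat. Now look at N4, where the acetyl group sits. At the transition state the tilt about C6-N4, counted from flat, comes to about 5°. The twist-boat is held in place by a barrier of 2.9 kcal/mol for the way back. These figures rest on a trained model with a clear parent method. The potential stands in for ωB97M-V in def2-TZVPD. A limit belongs in your notes on this molecule. The opposite chair lies beyond this step and was not computed.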